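What the forecaster had: the structures, the bonds that change, the level, the medium and the question. What it lacked: every number of the calculation.

The step as drawn is `[CH:9]#[N+:7][NH-:8].O=[N+]([O-])[C:5]1=[CH:4]CCC1>>O=[N+]([O-])[C@:5]12CCC[C@H:4]1[CH:9]=[N:7][NH:8]2`.

The step drawn here, read from left to right, is a 1,3-dipolar cycloaddition of a nitrile imine to an alkene.

Partner A is `[CH:9]#[N+:7][NH-:8]`, which bears N7, N8 and C9, and partner B is `O=[N+]([O-])[C:5]1=[CH:4]CCC1`, which bears C4 and C5.

Reading the drawing: C9 and N8 are the two ends of a three-atom chain, with N7 in the middle carrying the formal positive charge and N8 the formal negative one. Partner B is a five-membered carbon ring with a double bond between C4 and C5, and C5 carries the nitro group. Two bonds form, C9-C4 and N8-C5, while C4-C5 drops to a single bond and C9-N7 drops from a triple to a double bond. The new ring has five atoms: C4, C5, N8, N7 and C9.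

The forecaster reasoned that the nitro group would withdraw strongly from the alkene and would make C4 the electrophilic end. It expected C9 to be the nucleophilic end of the dipole, so C9-C4 should be the shorter bond at the transition state. The forecaster thought N8-C5 should be the longer bond. It argued that C5 would become a quaternary centre beside the nitro group and the ring methylenes, which would hinder the approach of N8. It judged the anionic nitrogen a weaker match for the nitro-bearing carbon. The forecaster reasoned that a nitrile imine would have a small gap to an alkene of this kind, and it expected the nitro group to bring the barrier down further. The forecaster expected a strongly exothermic step from a reactive dipole, so the transition state should be early, with both new bonds still long and the ring still open. The forecaster guessed figures for the barrier and for both lengths.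

On to the calculation. Unless something else is named, an energy here is an electronic energy at ωB97X-D/def2-TZVP on geometries from B3LYP-D3(BJ)/def2-SVP in the gas phase and a barrier is counted from the complex of the two partners.

The calculation gives a barrier that comes to 9.8 kcal/mol in electronic energy above the complex of the two partners at ωB97X-D/def2-TZVP//B3LYP-D3(BJ)/def2-SVP in the gas phase. The blind forecast of 13.0 kcal/mol for the barrier in electronic energy above the complex of the two partners at ωB97X-D/def2-TZVP//B3LYP-D3(BJ)/def2-SVP in the gas phase was 3.2 kcal/mol too high.

Next comes a reaction energy of -64.9 kcal/mol in electronic energy between the minima at the two ends of the path at ωB97X-D/def2-TZVP//B3LYP-D3(BJ)/def2-SVP in the gas phase.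

Turning to the frontier orbitals, the gap from the HOMO of partner B to the LUMO of partner A at B3LYP-D3(BJ)/def2-SVP, 7.0 eV, is larger than the gap from the HOMO of partner A to the LUMO of partner B at B3LYP-D3(BJ)/def2-SVP, 4.1 eV. As for the shapes the partners must adopt, the electronic distortion energy of partner B at B3LYP-D3(BJ)/def2-SVP in the gas phase, 4.7 kcal/mol, is smaller than that of partner A, 8.9 kcal/mol. The contact between them brings an electronic interaction energy of -14.9 kcal/mol between the two distorted partners at the transition state at B3LYP-D3(BJ)/def2-SVP in the gas phase.

The geometry of the saddle point is the next question. The optimised transition state has C9-C4 at 2.24 Å at the transition state. The forecast of 2.20 Å for C9-C4 was 0.04 Å too short, which counts as a hit. On the nitrogen side the same structure has N8-C5 at 2.51 Å. The forecast of 2.60 Å for N8-C5 was 0.09 Å too long, which counts as a hit. For scale, compare C9-C4 at 1.51 Å at the product end of the path and N8-C5 at 1.44 Å.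

How far have the bonds come? Charges are IAO charges and bond orders are Wiberg bond orders in the IAO basis, at B3LYP-D3(BJ)/def2-SVP. Charge is the first item: partner A has given up 0.12 e of charge at the transition state, and partner B has taken up 0.12 e of charge at the transition state. The forming bonds carry a C9-C4 bond order of 0.29 at the transition state and an N8-C5 bond order of 0.16. Inside the partners the old bonds show a C9-N7 bond order of 2.14, a C4-C5 bond order of 1.54 and an N7-N8 bond order of 1.52. C9-C4 has covered 29% of the way to its product bond order, and N8-C5 has covered 16% of the way to its product bond order. On average the two forming bonds stand at 22% of their change in bond order. The blind forecast that the transition state would be early holds: this is an early transition state.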